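The question is how high the barrier of this step stands, given that one saddle point can be quoted as several correct numbers.

The reaction as drawn is `c1ccc([C:5]#[N+:8][S-:7])cc1.Fc1c(F)c(F)c([CH:3]=[CH2:6])c(F)c1F>>Fc1c(F)c(F)c([C@@H:3]2[C:5](c3ccccc3)=[N:8][S:7][CH2:6]2)c(F)c1F`. A plain phenyl ring sits on C5, and C5 is joined by a triple bond to N8, which bears a formal positive charge. N8 in turn carries S7, which bears the formal negative charge. In the other partner, a phenyl ring with five fluorine atoms sits on C3, and C6 is a methylene end. The new bonds are C5-C3 and S7-C6. C3-C6 drops to a single bond, and C5-N8 is drawn double on the product side. The product contains a five-membered ring of three carbons, one nitrogen and one sulfur.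

The step drawn here, read from left to right, is a 1,3-dipolar cycloaddition of a nitrile sulfide to an alkene.

How high is the barrier of this step? Which kind of energy goes with that number, and where does the count start? Unless something else is named, an energy here is an electronic energy at ωB97M-V/def2-TZVP on geometries from B3LYP-D3(BJ)/def2-SVP in the gas phase and a barrier is counted from the separated molecules. On that footing the calculation gives a 4.5 kcal/mol barrier in electronic energy above the separated molecules at ωB97M-V/def2-TZVP//B3LYP-D3(BJ)/def2-SVP in the gas phase.

Zero-point energy is the vibrational energy that a molecule keeps even in its ground state. With that term included, the saddle point carries a 5.2 kcal/mol barrier in electronic energy with zero-point energy above the separated molecules at ωB97M-V/def2-TZVP//B3LYP-D3(BJ)/def2-SVP in the gas phase. Enthalpy is the next kind of energy, and here the calculation finds a 4.9 kcal/mol barrier in enthalpy above the separated molecules at ωB97M-V/def2-TZVP//B3LYP-D3(BJ)/def2-SVP in the gas phase.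

What does the step cost in free energy? The harmonic treatment gives an 18.6 kcal/mol barrier in free energy (harmonic, 1 atm) above the separated molecules at ωB97M-V/def2-TZVP//B3LYP-D3(BJ)/def2-SVP in the gas phase. Going from electronic energy to free energy (harmonic, 1 atm) at B3LYP-D3(BJ)/def2-SVP in the gas phase raises the barrier, counted from the separated molecules, by 14.1 kcal/mol. Now the low modes: their treatment yields a 19.9 kcal/mol barrier in free energy (low modes after Grimme, 1 atm) above the separated molecules at ωB97M-V/def2-TZVP//B3LYP-D3(BJ)/def2-SVP in the gas phase. The standard state comes next, and its change brings the harmonic value to a 16.7 kcal/mol barrier in free energy (harmonic, 1 M) above the separated molecules at ωB97M-V/def2-TZVP//B3LYP-D3(BJ)/def2-SVP in the gas phase. With the low modes treated as well, the same saddle point has an 18.0 kcal/mol barrier in free energy (low modes after Grimme, 1 M) above the separated molecules at ωB97M-V/def2-TZVP//B3LYP-D3(BJ)/def2-SVP in the gas phase.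

From where is the barrier counted? All the values so far start at the separated molecules. The two partners also form a complex, and this minimum at the reactant end of the path is a starting point of its own. Counted from there, the calculation has a 14.2 kcal/mol barrier in electronic energy above the complex of the two partners at ωB97M-V/def2-TZVP//B3LYP-D3(BJ)/def2-SVP in the gas phase. The same zero in free energy gives a 16.9 kcal/mol barrier in free energy (harmonic, 1 M) above the complex of the two partners at ωB97M-V/def2-TZVP//B3LYP-D3(BJ)/def2-SVP in the gas phase.

How far apart do the two zeros lie? Counted from the complex of the two partners the barrier in electronic energy at B3LYP-D3(BJ)/def2-SVP in the gas phase is 12.9 kcal/mol higher than counted from the separated molecules. Keep basis-set superposition in mind: with a double-zeta basis, partners that sit close use each other's basis functions, so the complex and the saddle point both come out a few kcal/mol too low relative to the separated molecules.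

Where does the step lead?

The step has a -40.7 kcal/mol reaction energy in electronic energy between the minima at the two ends of the path at ωB97M-V/def2-TZVP//B3LYP-D3(BJ)/def2-SVP in the gas phase.

The same path has a -29.1 kcal/mol reaction energy in electronic energy between the minima at the two ends of the path at B3LYP-D3(BJ)/def2-SVP in the gas phase.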